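The forecaster could see the drawn structures, the bonds that change, the level and the medium. What it could not see was any energy, length, bond order or charge from the calculation. The reaction as drawn is `C[C:5]1(C)[CH:7]=[CH:8][C:9](c2cccc(Cl)c2)=[CH:6][S:2]1>>C[C:5](C)=[CH:7]/[CH:8]=[C:9](/c1cccc(Cl)c1)[CH:6]=[S:2]`. The step drawn here, read from left to right, is a six-electron ring opening of a 2H-thiopyran, in which the bond from sulfur to the saturated ring carbon breaks, to an open-chain thiocarbonyl compound with a cis middle double bond.

The ring on the left holds six atoms: S2, C5, C7, C8, C9 and C6. C5 is saturated and carries two methyl groups, and C9 carries the chlorophenyl group, which stays on that atom on both sides of the arrow. In the ring, double bonds link C7 to C8 and C9 to C6, and sulfur is held by single bonds to C5 and C6. Reading across the arrow, S2-C5 breaks. C5-C7, C8-C9 and S2-C6 each rise to a double bond, while C7-C8 and C9-C6 each drop to a single bond. The sulfur thus ends as the terminal atom of a thiocarbonyl group on C6, and C5 ends as the dimethyl-bearing terminus of the chain.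

The forecaster reasoned that the tertiary carbon end at C5 would weaken the bond and stabilise any partial charge or radical character there, which should lower the barrier. The forecaster judged that the chlorophenyl group on C9 would help to delocalise electrons in the transition state. The forecaster argued that the open form should lie above the ring in energy because carbon-sulfur double bonds were poor. It reasoned that the loss of ring conjugation and the weak thiocarbonyl group should work against those two savings. The forecaster inferred that an uphill step should have a transition state resembling the product, and it concluded that this transition state would be late. It expected S2-C5 to be stretched beyond its normal length and nearly broken at that point.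

Now to the calculation. The path has a single stage, and the transition state on it has a single imaginary frequency of 234i cm-1. The next question is how much energy the opening takes. Here energies are given in electronic energy at ωB97M-V/def2-TZVP//B3LYP-D3(BJ)/def2-SVP in the gas phase and a barrier is counted from the minimum at the reactant end of the path, unless something else is named. The calculation assigns the step a 25.6 kcal/mol reaction energy at ωB97M-V/def2-TZVP//B3LYP-D3(BJ)/def2-SVP in the gas phase, in electronic energy, between the minima at the two ends of the path. The climb itself comes out as a 31.9 kcal/mol barrier at ωB97M-V/def2-TZVP//B3LYP-D3(BJ)/def2-SVP in the gas phase, in electronic energy, above the minimum at the reactant end of the path. The blind forecast of 29.0 kcal/mol for the barrier in electronic energy above the minimum at the reactant end of the path at ωB97M-V/def2-TZVP//B3LYP-D3(BJ)/def2-SVP in the gas phase proved 2.9 kcal/mol too low.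

How far does the ring open on the way up? The optimised structures take the breaking bond from S2-C5 at 1.86 Å at the reactant end of the path to S2-C5 at 2.68 Å at the transition state. The forecast of 2.45 Å for S2-C5 proved 0.23 Å too short.

The electronic picture comes next, and charges are IAO charges and bond orders are Wiberg bond orders in the IAO basis, at B3LYP-D3(BJ)/def2-SVP. The sulfur end of the breaking bond goes from a charge of 0.17 e on S2 at the reactant end of the path to a charge of -0.06 e on S2 at the transition state. The carbon end goes from a charge of -0.01 e on C5 at the reactant end of the path to a charge of 0.13 e on C5 at the transition state.

The bond being cleaved has an S2-C5 bond order of 0.25, and S2-C5 has made 77% of its change in bond order. The three bonds drawn double in the open chain stand at an S2-C6 bond order of 1.59, a C5-C7 bond order of 1.47 and a C8-C9 bond order of 1.39. The two bonds drawn double in the ring show a C7-C8 bond order of 1.37 and a C9-C6 bond order of 1.31. On the position of the saddle point along the path, the blind forecast that the transition state would be late holds: this is a late transition state.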